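One group changes, and nothing else. The thiol `COC(=O)CC[SH:6]` carries a (methoxycarbonyl)methyl group on the methylene carbon bound to S6, and the thiol `Fc1ccccc1CS` carries a 2-fluorophenyl group on that same carbon. Both meet the same partner, `[O-][O+]=C1CCC1`. I draw the step for each member: `C1C[C:1](=[O+:5][O-:4])C1.COC(=O)CC[SH:6]>>COC(=O)CC[S:6][C:1]1([O:5][OH:4])CCC1` and `C1C[C:1](=[O+:5][O-:4])C1.Fc1ccccc1C[SH:6]>>Fc1ccccc1C[S:6][C:1]1([O:5][OH:4])CCC1`. S6 bonds to C1, so C1-S6 forms. H6 passes from S6 to O4, so S6-H6 breaks and O4-H6 forms. C1-O5 drops to a single bond. The changed group touches none of these bonds. It stands one atom away from S6, and S6 is the atom that takes on C1 and gives up H6.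

What does the group do to the barrier? What happens at S6, and what happens to the hydrogen in transit? I settle the energies now: unless the sentence names something else, read every energy as electronic energy at ωB97M-V/def2-TZVP on geometries from B3LYP-D3(BJ)/def2-SVP in the gas phase and every barrier as measured from the separated molecules. In the calculation, going from the 2-fluorophenyl member to the (methoxycarbonyl)methyl member raises the barrier in electronic energy above the separated molecules at ωB97M-V/def2-TZVP//B3LYP-D3(BJ)/def2-SVP in the gas phase by 1.6 kcal/mol, from -8.0 kcal/mol to -6.4 kcal/mol.

Next I look at the transition states, and I fix the terms for them: by bond order is meant the Wiberg bond order in the IAO basis, by charge the IAO charge, at B3LYP-D3(BJ)/def2-SVP. The transition state is early in both members.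

I start at S6, the atom beside the change. The two members are about the same in the C1-S6 distance, the S6-H6 distance, the charge on C1, the charge on O4 and the charge on H6, all at the transition state.

Now the hydrogen's new bond, O4-H6. O4-H6 at the transition state of the 2-fluorophenyl member, 1.50 Å, is longer than that bond at the transition state of the (methoxycarbonyl)methyl member, 1.44 Å.

I write down all three distances for each member and ask how evenly the bonds change. The (methoxycarbonyl)methyl member shows 2.71 Å for C1-S6 and 1.44 Å for O4-H6 and 1.51 Å for S6-H6 at the transition state of the (methoxycarbonyl)methyl member. Here at the transition state of the (methoxycarbonyl)methyl member, O4-H6 and S6-H6 are about equally far along, and at the transition state of the (methoxycarbonyl)methyl member, S6-H6 and C1-S6 are about equally far along. The 2-fluorophenyl member shows 2.69 Å for C1-S6 and 1.50 Å for O4-H6 and 1.48 Å for S6-H6 at the transition state of the 2-fluorophenyl member. O4-H6 and S6-H6 are about equally far along at the transition state of the 2-fluorophenyl member.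

Where does each path end? The products are `COC(=O)CC[S:6][C:1]1([O:5][OH:4])CCC1` and `[OH:4][O:5][C:1]1([S:6]Cc2ccccc2F)CCC1`, each with S6 on C1 and the former H6 on O4. For these two, the reaction energy in electronic energy between the separate, relaxed molecules of the two sides at ωB97M-V/def2-TZVP//B3LYP-D3(BJ)/def2-SVP in the gas phase for the 2-fluorophenyl member, -51.3 kcal/mol, and that for the (methoxycarbonyl)methyl member, -52.1 kcal/mol, are about the same.

I go back to S6 for its charge. The charge on S6 at the transition state of the (methoxycarbonyl)methyl member, -0.17 e, is more negative than that at the transition state of the 2-fluorophenyl member, -0.13 e.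

Does the charge on S6 go with the barrier here?

In this pair the lower barrier in electronic energy above the separated molecules at ωB97M-V/def2-TZVP//B3LYP-D3(BJ)/def2-SVP in the gas phase goes with the less negative charge on S6 at the transition state.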